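Start with the drawing: `C[Si](C)(C)[C:3]([C@H:4](F)[CH2:2][CH:7]=[CH2:6])=[CH2:9]>>C[Si](C)(C)/[C:3](=[CH:4]/F)[CH2:9][CH2:6][CH:7]=[CH2:2]`. A trimethylsilyl group sits on C3, which also carries the methylene carbon C9, and a fluorine sits on the neighbouring carbon C4. C4 also carries a chain running through C2 and C7 to a terminal alkene end at C6. C2-C4 breaks and C6-C9 forms. C7-C2 rises to a double bond and C6-C7 drops to a single bond, while C4-C3 rises to a double bond and C3-C9 drops to a single bond.

The step drawn here, read from left to right, is a Cope rearrangement. The reacting atoms form a ring of six atoms at the transition state, in a boat shape.

The forecaster reasoned that the boat would pay for an unfavourable contact between the central carbons of the two allyl halves. The silyl group on C3 should lower the barrier by spreading the partial radical character. Its size should cancel part of that gain. The fluorine on C4 should weaken C2-C4 a little through its inductive pull. The forecaster concluded that the barrier would lie a little below the one for the unsubstituted diene. The forecaster reasoned that the product would gain from a more substituted alkene. Fluorine moving onto an alkene carbon should take back part of that gain. The forecaster concluded that the step would run mildly downhill.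

To put energies on the step, unless the sentence names something else, read every energy as electronic energy at ωB97M-V/def2-TZVP on geometries from B3LYP-D3(BJ)/def2-SVP in the gas phase and every barrier as measured from the reactant at its lowest located minimum. The calculation finds a 47.1 kcal/mol barrier in electronic energy above the reactant at its lowest located minimum at ωB97M-V/def2-TZVP//B3LYP-D3(BJ)/def2-SVP in the gas phase. The blind forecast of 40.0 kcal/mol for the barrier in electronic energy above the reactant at its lowest located minimum at ωB97M-V/def2-TZVP//B3LYP-D3(BJ)/def2-SVP in the gas phase proved 7.1 kcal/mol too low.

Counting zero-point energy brings us to a 46.0 kcal/mol barrier in electronic energy with zero-point energy above the reactant at its lowest located minimum at ωB97M-V/def2-TZVP//B3LYP-D3(BJ)/def2-SVP in the gas phase. For enthalpy the step has a 45.5 kcal/mol barrier in enthalpy above the reactant at its lowest located minimum at ωB97M-V/def2-TZVP//B3LYP-D3(BJ)/def2-SVP in the gas phase. With harmonic vibrations throughout, the free energy picture has a 47.0 kcal/mol barrier in free energy (harmonic, 1 atm) above the reactant at its lowest located minimum at ωB97M-V/def2-TZVP//B3LYP-D3(BJ)/def2-SVP in the gas phase.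

Grimme's treatment of low modes gives each vibration an entropy between that of a harmonic oscillator and that of a free rotor, the softer the vibration the closer to the rotor, while zero-point energy and enthalpy stay harmonic. Treated that way, the step has a 46.6 kcal/mol barrier in free energy (low modes after Grimme, 1 atm) above the reactant at its lowest located minimum at ωB97M-V/def2-TZVP//B3LYP-D3(BJ)/def2-SVP in the gas phase. On the other standard state, the figure to quote is a 46.6 kcal/mol barrier in free energy (low modes after Grimme, 1 M) above the reactant at its lowest located minimum at ωB97M-V/def2-TZVP//B3LYP-D3(BJ)/def2-SVP in the gas phase.

Now to where the step leads. The path has a reaction energy of -1.1 kcal/mol in electronic energy between the minima at the two ends of the path at ωB97M-V/def2-TZVP//B3LYP-D3(BJ)/def2-SVP in the gas phase. The path also has a reaction energy of -1.7 kcal/mol in electronic energy between the minima at the two ends of the path at B3LYP-D3(BJ)/def2-SVP in the gas phase. The step has a reaction energy of 0.2 kcal/mol in electronic energy between the reactant and the product, each at its lowest located minimum at ωB97M-V/def2-TZVP//B3LYP-D3(BJ)/def2-SVP in the gas phase. The blind forecast of -4.0 kcal/mol for the reaction energy in electronic energy between the reactant and the product, each at its lowest located minimum at ωB97M-V/def2-TZVP//B3LYP-D3(BJ)/def2-SVP in the gas phase proved 4.2 kcal/mol too low.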